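Let us start at the reactant end of the path, with two separate molecules and every bond still as drawn. The first partner is `[CH:6]#[N+:3][CH2-:2]`, a chain of three heavy atoms: C6 is a carbon bearing one hydrogen, N3 in the middle carries the formal positive charge, and the methylene carbon C2 carries the formal negative charge. The second partner is `C/[CH:7]=[CH:4]/C=O`. Here C7 bears the methyl group, C4 bears the aldehyde group, and a double bond joins them. Now look at the product, `C[C@@H:7]1[CH2:2][N:3]=[CH:6][C@H:4]1C=O`. What has happened? The drawn product holds a five-membered ring, and the methyl and aldehyde groups sit on neighbouring ring carbons.

Read the changes off the drawings. C6-C4 forms. C2-C7 forms. C4-C7 drops to a single bond, and C6-N3 drops to a double bond. You can write all of that down with a pencil. What the pencil leaves open is this: where on the way does the transition state lie, how high is it, and do the bonds change in one go or in separate stages?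

To follow the path you need two conventions. On bonding, the bond orders are of Wiberg's kind, in the IAO basis and the charges are IAO charges. On energy, energies are given in electronic energy at B3LYP-D3(BJ)/def2-SVP in the gas phase, unless something else is named, and a barrier is counted from the complex of the two partners.

Take the question of stages, and you find that along the path the bonds change in one stage. Where is the top? Keep your eyes on the two gaps between the partners, the one from C6 to C4 and the one from C2 to C7, and on the bond order that each gap carries. In the calculation, at 33% of the stretch of the path in which the bonds change the electronic energy at B3LYP-D3(BJ)/def2-SVP in the gas phase is 7.5 kcal/mol above the complex of the two partners, with C6-C4 at 2.49 Å (bond order 0.18), C2-C7 at 2.39 Å (0.27). This point is the saddle point itself, and judged by how far the bond changes have come, the transition state is early. In it, the aldehyde's carbonyl group lies s-trans to the reacting C4-C7 double bond.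

How high is that, stated as a barrier? The path's own level yields a barrier in electronic energy above the complex of the two partners at B3LYP-D3(BJ)/def2-SVP in the gas phase that comes to 7.5 kcal/mol. A single-point energy on the same geometry returns a barrier in electronic energy above the complex of the two partners at ωB97M-V/def2-TZVP//B3LYP-D3(BJ)/def2-SVP in the gas phase that comes to 9.3 kcal/mol.

You can also ask of each new bond where its own change reaches the midpoint. For one of them, C6-C4 is half changed at 59% of the stretch of the path in which the bonds change. For the other, C2-C7 is half changed at 48% of that stretch.

Now move on past the top, toward the ring. What is there to look at? The same two distances again, the bond orders that go with them, and the sign of the energy relative to the complex. Computed on the product side, at 75% of the stretch of the path in which the bonds change the electronic energy at B3LYP-D3(BJ)/def2-SVP in the gas phase is 22.1 kcal/mol below the complex of the two partners, with C6-C4 at 2.03 Å (bond order 0.67), C2-C7 at 1.83 Å (0.85).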